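Start from the drawing. The azide `[N-:4]=[N+:8]=[N:7]c1ccc(F)cc1` is common to both members, with its fluorophenyl ring on N7, and the methoxymethyl member runs as `Fc1ccc([N:7]=[N+:8]=[N-:4])cc1.COC[C:9]#[CH:2]>>COC[c:9]1[n:7](-c2ccc(F)cc2)[n:8][n:4][cH:2]1`. The ethoxy member swaps the alkyne for `[CH:2]#[C:9]OCC` and leaves everything else alone. Two bonds form, N7-C9 and N4-C2, and the product has a five-membered ring with three adjacent nitrogens. C2 is the terminal alkyne carbon and carries only its hydrogen. The varied group stands on C9, an atom that gains a bond. In the ethoxy member an oxygen is bonded directly to C9; in the methoxymethyl member a saturated carbon stands between C9 and the oxygen.

The forecaster reasoned that an oxygen directly on the triple bond would donate its lone pair into the pi system. It reasoned that C2 would become electron rich and C9 electron poor, and that the adjacent oxygen would stabilize positive character developing at C9. The forecaster judged that the saturated carbon would insulate the ether oxygen of the methoxymethyl group, and that this alkyne would stay essentially unpolarized. The forecaster expected the ethoxy member to have the lower barrier, and it guessed a definite size for the gap.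

Unless something else is named, barriers are counted from the separated molecules and given in electronic energy, in the gas phase, at ωB97M-V/def2-TZVP//B3LYP-D3(BJ)/def2-SVP. The blind forecast that the ethoxy member would have the lower barrier does not hold: the barrier in electronic energy above the separated molecules at ωB97M-V/def2-TZVP//B3LYP-D3(BJ)/def2-SVP in the gas phase for the methoxymethyl member, 17.4 kcal/mol, is lower than that for the ethoxy member, 18.5 kcal/mol. Turning to the spacing between the two barriers, the blind forecast of 3.5 kcal/mol for the gap by which the ethoxy member would lie below the other, both barriers taken in electronic energy above the separated molecules at ωB97M-V/def2-TZVP//B3LYP-D3(BJ)/def2-SVP in the gas phase, came out 4.6 kcal/mol too large. Going from one member to the other, the barrier in electronic energy above the separated molecules at ωB97M-V/def2-TZVP//B3LYP-D3(BJ)/def2-SVP in the gas phase of the ethoxy member lies 1.1 kcal/mol above that of the methoxymethyl member. The geometry's own functional goes with this: the barrier in electronic energy above the separated molecules at B3LYP-D3(BJ)/def2-SVP in the gas phase for the ethoxy member, 12.6 kcal/mol, is higher than that for the methoxymethyl member, 10.1 kcal/mol.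

Now the transition states. Bond orders are Wiberg bond orders in the IAO basis and charges are IAO charges, at B3LYP-D3(BJ)/def2-SVP. The transition state is early in both members. The varied group stands on C9. The bond to ask about now is the one that reaches that carbon: N7-C9 at the transition state of the ethoxy member, 2.19 Å, is shorter than that bond at the transition state of the methoxymethyl member, 2.26 Å. Over at the terminal carbon, N4-C2 at the transition state of the methoxymethyl member, 2.10 Å, is shorter than that bond at the transition state of the ethoxy member, 2.19 Å. Next, each member on its own. For the methoxymethyl member, N4-C2 at the transition state of the methoxymethyl member, 2.10 Å, is shorter than N7-C9, 2.26 Å. For the ethoxy member, N7-C9 at the transition state of the ethoxy member, 2.19 Å, and N4-C2, 2.19 Å, are about the same, and at the transition state of the ethoxy member, N4-C2 and N7-C9 are about equally far along.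

Where does the step end? The reaction energy in electronic energy between the separate, relaxed molecules of the two sides at ωB97M-V/def2-TZVP//B3LYP-D3(BJ)/def2-SVP in the gas phase for the methoxymethyl member, -74.1 kcal/mol, is higher than that for the ethoxy member, -78.1 kcal/mol.

Charges next, beginning with the nitrogens that take on new bonds. The two members are about the same in the charge on N7 and the charge on N4, all at the transition state. Now the alkyne carbons. On the carbon holding the varied group, the charge on C9 at the transition state of the ethoxy member, 0.18 e, is more positive than that at the transition state of the methoxymethyl member, -0.03 e. At the terminal carbon, the charge on C2 at the transition state of the methoxymethyl member, -0.21 e, is more positive than that at the transition state of the ethoxy member, -0.33 e.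

Does the charge on C2 at the transition state go along with the barrier?

In this pair the lower barrier in electronic energy above the separated molecules at ωB97M-V/def2-TZVP//B3LYP-D3(BJ)/def2-SVP in the gas phase goes with the less negative charge on C2 at the transition state.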